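Student: How high is the barrier when `O=CCO` and `CC(=O)O` exchange partners to give `O=CCOC(=O)O` and `C`, and what does the saddle point look like?

Let me answer by way of a forecast that was made from the drawn structures alone. The forecaster thought at once of a four-centre exchange with nothing to help it. It reasoned that no second proton donor, no base and no metal would take part. Here is the labelled reaction, so that we use the same names: `O=CC[OH:5].O=[C:3](O)[CH3:4]>>O=CC[O:5][C:3](=O)O.[CH4:4]`. Two bonds break, O5-H5 and C4-C3. Two bonds form, H5-C4 and O5-C3. The reacting atoms make a ring of four atoms at the transition state.

Now the reasoning toward the barrier. The forecaster judged the methyl carbon to be a very weak leaving group, and it argued that this carbon has no heteroatom to steady a developing negative charge. The proton for that carbon would have to come from a neutral hydroxyl group, which the forecaster thought only weakly acidic. The forecaster pictured the carboxyl carbon as somewhat electrophilic, but it reasoned that a neutral alcohol oxygen would be a reluctant attacker. In the forecaster's view the aldehyde group nearby would make that oxygen a little less willing to bind. The forecaster thought the carbon-carbon bond strong and almost non-polar, so that much bond breaking should have to be paid for before the new bond to hydrogen could give anything back. It therefore expected a very high barrier, above that of ordinary ester-forming additions.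

On the geometry, the forecaster expected the carbon-carbon bond to be stretched well beyond its normal length. The new carbon-oxygen bond should, it thought, still be long. As for the position of the transition state, the forecaster guessed that it would be central.

That is the forecast. Next comes the calculation, one item after the other.

The saddle point and the energies are the RGD1 data set's: electronic energies at B3LYP-D3/TZVP in the gas phase, each side as the set optimised it, each molecule on its own. The set assigned the saddle point to this reaction with a trained classifier and reports no path followed from it at a DFT level. Bond orders (Wiberg, IAO basis) and IAO charges are ours, at B3LYP-D3(BJ)/def2-SVP on the set's geometries.

Take the geometry of the four-membered ring to begin with. For the new bond from the alcohol oxygen to the carboxyl carbon, the optimised saddle point has O5-C3 measuring 1.84 Å at the transition state. On that distance, the forecast of 1.75 Å for O5-C3 is 0.09 Å shorter than the calculated value and counts as a hit. The bond to the departing methyl group comes next, and the same structure shows C4-C3 measuring 1.99 Å. The forecast of 2.25 Å for C4-C3 is 0.26 Å longer than the calculated value. The hydrogen sits between its two partners, with O5-H5 measuring 1.30 Å and H5-C4 measuring 1.34 Å.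

You also asked what the saddle point looks like, and bond orders speak to that. For the two breaking bonds: O5-H5 has made 60% of its change in bond order, and C4-C3 has made 59% of its change in bond order. For the two forming bonds: H5-C4 has made 40% of its change in bond order, and O5-C3 has made 40% of its change in bond order. Over the whole ring, on average the four forming and breaking bonds stand at 50% of their change in bond order. As to where this places the saddle point, the blind forecast that the transition state would be central holds: this is a central transition state.

Now the energies, which were your main question. Between the two sides the calculation finds a reaction energy of -9.1 kcal/mol. For the way back, methane and the carbonic acid monoester face a reverse barrier of 79.4 kcal/mol above the separate products. In the forward direction the computed result is a barrier above the separate reactants that comes to 70.3 kcal/mol. Here the blind forecast of 70.0 kcal/mol for the barrier lies 0.3 kcal/mol under the calculated value and counts as a hit. A second calculation, at the more reliable ωB97M-V/def2-TZVP//B3LYP-D3(BJ)/def2-SVP and with each molecule at its lowest located minimum, gives this step a forward barrier of 78.5 kcal/mol.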